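`C[S:7][O:2][C@H:9](C)[C:6]#[C:1]c1ccccc1`

A: C9 carries a methyl group and a hydrogen and is bound to O2, which is bound to S7. S7 carries a methyl group of its own. C9 is also bound to C6, C6 and C1 are joined by the triple bond, and C1 carries the phenyl group. The step as drawn is `C[S:7][O:2][C@H:9](C)[C:6]#[C:1]c1ccccc1>>C[S@@:7](=[O:2])[C:1](c1ccccc1)=[C:6]=[CH:9]C`.

B: Which bonds change?

A: C1-S7 forms and C9-O2 breaks. C6-C9 rises to a double bond, and so does O2-S7, while C1-C6 drops from a triple to a double bond. At the transition state the reacting atoms form a ring of five atoms. As drawn, from left to right, this step is a [2,3]-sigmatropic rearrangement of a propargylic sulfenate to an allenyl sulfoxide.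

B: What would one expect of the climb?

A: The forecaster reasoned that the shift needs no charge separation. It expected the sulfur-oxygen bond to strengthen along the way. The forecaster thought that the methyl on C9 and the phenyl on C1 would both help.

B: And of the overall energy change?

A: Turning the sulfenate into a sulfoxide should bring a large gain. Trading the alkyne for an allene should cost part of that gain. The forecaster concluded that the step would be strongly downhill.

B: Then to the calculation. From what zero do we count?

A: Unless something else is named, barriers are counted from the reactant at its lowest located minimum and given in electronic energy, in the gas phase, at ωB97M-V/def2-TZVP//B3LYP-D3(BJ)/def2-SVP.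

B: How high is the saddle point?

A: The calculation gives a barrier that comes to 21.9 kcal/mol in electronic energy above the reactant at its lowest located minimum at ωB97M-V/def2-TZVP//B3LYP-D3(BJ)/def2-SVP in the gas phase. The blind forecast of 18.0 kcal/mol for the barrier in electronic energy above the reactant at its lowest located minimum at ωB97M-V/def2-TZVP//B3LYP-D3(BJ)/def2-SVP in the gas phase came out 3.9 kcal/mol too low.

B: What comes next, kind by kind?

A: First comes a barrier that comes to 20.3 kcal/mol in electronic energy with zero-point energy above the reactant at its lowest located minimum at ωB97M-V/def2-TZVP//B3LYP-D3(BJ)/def2-SVP in the gas phase. Then comes a barrier that comes to 20.1 kcal/mol in enthalpy above the reactant at its lowest located minimum at ωB97M-V/def2-TZVP//B3LYP-D3(BJ)/def2-SVP in the gas phase.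

B: And the free energy?

A: The step has a barrier that comes to 21.5 kcal/mol in free energy (harmonic, 1 atm) above the reactant at its lowest located minimum at ωB97M-V/def2-TZVP//B3LYP-D3(BJ)/def2-SVP in the gas phase.

B: What does the treatment of low modes after Grimme do?

A: It places each vibration's entropy between that of a harmonic oscillator and that of a free rotor, closer to the rotor the softer the vibration, while zero-point energy and enthalpy stay harmonic.

B: What does it give here?

A: This treatment yields a barrier that comes to 20.8 kcal/mol in free energy (low modes after Grimme, 1 atm) above the reactant at its lowest located minimum at ωB97M-V/def2-TZVP//B3LYP-D3(BJ)/def2-SVP in the gas phase.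

B: And the standard state?

A: The step shows a barrier that comes to 21.5 kcal/mol in free energy (harmonic, 1 M) above the reactant at its lowest located minimum at ωB97M-V/def2-TZVP//B3LYP-D3(BJ)/def2-SVP in the gas phase. Beside it stands a barrier that comes to 20.8 kcal/mol in free energy (low modes after Grimme, 1 M) above the reactant at its lowest located minimum at ωB97M-V/def2-TZVP//B3LYP-D3(BJ)/def2-SVP in the gas phase.

B: Where does the step lead?

A: The allenyl sulfoxide lies at a reaction energy that comes to -1.2 kcal/mol in electronic energy between the reactant and the product, each at its lowest located minimum at ωB97M-V/def2-TZVP//B3LYP-D3(BJ)/def2-SVP in the gas phase. The path itself has a reaction energy that comes to -0.9 kcal/mol in electronic energy between the minima at the two ends of the path at ωB97M-V/def2-TZVP//B3LYP-D3(BJ)/def2-SVP in the gas phase. The same path also has a reaction energy that comes to 7.9 kcal/mol in electronic energy between the minima at the two ends of the path at B3LYP-D3(BJ)/def2-SVP in the gas phase. The blind forecast of -21.0 kcal/mol for the reaction energy in electronic energy between the reactant and the product, each at its lowest located minimum at ωB97M-V/def2-TZVP//B3LYP-D3(BJ)/def2-SVP in the gas phase came out 19.8 kcal/mol too low.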